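Question: how high is the barrier of the ring closure `C[N-:2][N+:8]#[C:5]C(F)(F)F.CNC(=O)[CH:3]=[CH2:7]>>CNC(=O)[C@@H:3]1[C:5](C(F)(F)F)=[N:8][N:2](C)[CH2:7]1`, and what has to be named along with the number?

Start from the drawn structures. In `C[N-:2][N+:8]#[C:5]C(F)(F)F`, C5 bears the trifluoromethyl group, the central N8 has a formal positive charge, and N2 has a formal negative charge and a methyl group. In `CNC(=O)[CH:3]=[CH2:7]`, C3 sits next to the amide carbonyl and C7 is an unsubstituted methylene end. The bonds C5-C3 and N2-C7 form, and the product `CNC(=O)[C@H]1CN(C)N=C1C(F)(F)F` holds a five-membered ring.

The forecaster reasoned that the trifluoromethyl group should make C5 strongly electrophilic. It reasoned that the dipole would need little bending to reach the saddle point, so that the climb should stay small for a cycloaddition. For the reaction energy the forecaster argued that two strong sigma bonds would replace weaker pi bonding, and that a charge-separated dipole would end as a neutral ring. A strongly negative value was therefore expected.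

For every energy below, the level is ωB97M-V/def2-TZVP//B3LYP-D3(BJ)/def2-SVP in the gas phase and the energies are given in electronic energy, unless something else is named; a barrier is counted from the separated molecules. The calculation finds a barrier in electronic energy above the separated molecules at ωB97M-V/def2-TZVP//B3LYP-D3(BJ)/def2-SVP in the gas phase that comes to 3.8 kcal/mol. On this climb, the blind forecast of 11.0 kcal/mol for the barrier in electronic energy above the separated molecules at ωB97M-V/def2-TZVP//B3LYP-D3(BJ)/def2-SVP in the gas phase lies 7.2 kcal/mol over the calculated value. The whole step has a -74.4 kcal/mol reaction energy in electronic energy between the separate, relaxed molecules of the two sides at ωB97M-V/def2-TZVP//B3LYP-D3(BJ)/def2-SVP in the gas phase. The blind forecast of -56.0 kcal/mol for the reaction energy in electronic energy between the separate, relaxed molecules of the two sides at ωB97M-V/def2-TZVP//B3LYP-D3(BJ)/def2-SVP in the gas phase lies 18.4 kcal/mol over the calculated value.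

Now the kind of energy. Zero-point energy is the vibrational energy that a molecule keeps even in its lowest vibrational state. Adding it gives a barrier in electronic energy with zero-point energy above the separated molecules at ωB97M-V/def2-TZVP//B3LYP-D3(BJ)/def2-SVP in the gas phase that comes to 4.9 kcal/mol. The thermal step leads to a barrier in enthalpy above the separated molecules at ωB97M-V/def2-TZVP//B3LYP-D3(BJ)/def2-SVP in the gas phase that comes to 4.3 kcal/mol. Next comes a barrier in free energy (harmonic, 1 atm) above the separated molecules at ωB97M-V/def2-TZVP//B3LYP-D3(BJ)/def2-SVP in the gas phase that comes to 19.1 kcal/mol. With the other treatment of the low modes the same saddle point has a barrier in free energy (low modes after Grimme, 1 atm) above the separated molecules at ωB97M-V/def2-TZVP//B3LYP-D3(BJ)/def2-SVP in the gas phase that comes to 19.2 kcal/mol. Changing the standard state yields a barrier in free energy (harmonic, 1 M) above the separated molecules at ωB97M-V/def2-TZVP//B3LYP-D3(BJ)/def2-SVP in the gas phase that comes to 17.2 kcal/mol.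

Finally the starting point of the count. The two partners form a complex, and from there the calculation has a barrier in electronic energy above the complex of the two partners at ωB97M-V/def2-TZVP//B3LYP-D3(BJ)/def2-SVP in the gas phase that comes to 8.8 kcal/mol. The free energy from that same zero is a barrier in free energy (harmonic, 1 atm) above the complex of the two partners at ωB97M-V/def2-TZVP//B3LYP-D3(BJ)/def2-SVP in the gas phase that comes to 12.9 kcal/mol.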